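Our forecaster had the drawn structures, the bonds that change, the level and the medium, and it had no number of the calculation. Let us stand where it stood and look at the board. The step is `C[CH:5]=[CH2:6].C[CH2:8][C:3](=O)O>>C[C@@H:5]([CH2:6][C:3](=O)O)[CH2:8]C`. Partner A is `C[CH2:8][C:3](=O)O`, which bears C3 and C8, and partner B is `[CH2:6]=[CH:5]C`, which bears C5 and C6. In partner A, the carboxyl carbon C3 is joined to the methylene carbon C8, and C8 carries a methyl group. In partner B, C5-C6 is the double bond, and C5 carries a methyl group. Reading across the arrow, C8-C3 breaks, C8-C5 and C3-C6 form, and C5-C6 drops to a single bond. The reacting atoms C3, C8, C5 and C6 make a ring of four atoms at the transition state.

The forecaster reasoned that a sigma bond and a pi bond exchanging partners across four centres would be disfavoured by orbital symmetry. It reasoned that the ring would offer no heteroatom to polarize the event strongly. The forecaster judged that cleaving an unactivated carbon-carbon bond while the alkene gives up its pi bond would be costly, and that the four-centre geometry would force poor overlap. The forecaster concluded that the barrier should lie above typical pericyclic values. The forecaster argued that the carboxyl group would make C3 somewhat electrophilic. The forecaster reasoned that this polarization would favour the new bond from C3 to the terminal carbon C6. The forecaster expected C8-C3 to be stretched at the transition state, and it expected C3-C6 to be still forming there. The forecaster concluded that the transition state should sit near the middle of the path, since making and breaking should be about equally advanced.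

Now we turn to the calculation. The level is ωB97M-V/def2-TZVP//B3LYP-D3(BJ)/def2-SVP in the gas phase and the energies are given in electronic energy, unless something else is named; a barrier is counted from the complex of the two partners. The saddle point carries a single imaginary frequency of 886i cm-1, and the path has a single stage. What does the reshaping of the two molecules cost? The electronic distortion energy of partner A at B3LYP-D3(BJ)/def2-SVP in the gas phase, 70.9 kcal/mol, is larger than that of partner B, 25.9 kcal/mol. The pair then shows an electronic interaction energy of -11.8 kcal/mol between the two distorted partners at the transition state at B3LYP-D3(BJ)/def2-SVP in the gas phase. The 70.9 kcal/mol of electronic energy to distort partner A, the 25.9 kcal/mol of electronic energy to distort partner B and the electronic interaction energy of -11.8 kcal/mol between them add up to the barrier of 85.0 kcal/mol in electronic energy above the separated molecules at B3LYP-D3(BJ)/def2-SVP in the gas phase. Starting from the complex, the climb comes out as a 92.0 kcal/mol barrier in electronic energy above the complex of the two partners at ωB97M-V/def2-TZVP//B3LYP-D3(BJ)/def2-SVP in the gas phase. The blind forecast of 76.0 kcal/mol for the barrier in electronic energy above the complex of the two partners at ωB97M-V/def2-TZVP//B3LYP-D3(BJ)/def2-SVP in the gas phase was 16.0 kcal/mol too low. Across the whole step we have a reaction energy of -18.7 kcal/mol in electronic energy between the minima at the two ends of the path at ωB97M-V/def2-TZVP//B3LYP-D3(BJ)/def2-SVP in the gas phase.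

On to the geometry, beginning with the forming bond to C3, where the optimised structures set C3-C6 measuring 1.51 Å at the product end of the path beside C3-C6 measuring 1.57 Å at the transition state. The forecast of 2.15 Å for C3-C6 was 0.58 Å too long. The bond that gives way is the next one on the board, with C8-C3 measuring 1.51 Å at the reactant end of the path and C8-C3 measuring 1.88 Å at the transition state. The forecast of 2.25 Å for C8-C3 was 0.37 Å too long. The third contact completes the geometry, with C8-C5 measuring 2.38 Å and C8-C5 measuring 1.54 Å at the product end of the path.

Charges and bond orders come next. Bond orders are Wiberg bond orders in the IAO basis and charges are IAO charges, at B3LYP-D3(BJ)/def2-SVP. On the frontier orbitals, the gap from the HOMO of partner A to the LUMO of partner B at B3LYP-D3(BJ)/def2-SVP, 8.0 eV, is larger than the gap from the HOMO of partner B to the LUMO of partner A at B3LYP-D3(BJ)/def2-SVP, 7.2 eV. In which direction does charge travel? Partner A has taken up 0.39 e of charge at the transition state, and partner B has given up 0.39 e of charge at the transition state. At C5 we read -0.11 e on C5 at the reactant end of the path and then 0.12 e on C5 at the transition state.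

How far has each bond come? C3-C6 has covered 86% of the way to its product bond order. For the other two, C8-C3 has covered 39% of the way to its product bond order, and C8-C5 has covered 22% of the way to its product bond order. Making and breaking are less evenly advanced than the forecaster expected, with C3-C6 ahead of the breaking bond and C8-C5 behind it. The three forming and breaking bonds have made 49% of their change in bond order on average. To this we add a synchronicity of 0.62 at the transition state. The blind forecast that the transition state would be central holds: the saddle point is central.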